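Look first at what sits on the reacting atoms in `COC(=O)[C:2](C#N)=[N+:3]=[N-:8].N#C[C:6]#[CH:4]>>COC(=O)[C@@:2]1(C#N)[N:3]=[N:8][CH:4]=[C:6]1C#N`: a methyl ester group and a cyano group on C2, a cyano group on C6, a single hydrogen on C4, and no substituent at all on N8. As drawn, from left to right, this step is a 1,3-dipolar cycloaddition of a diazo compound to an alkyne. What exactly is the diazo compound? It is `COC(=O)[C:2](C#N)=[N+:3]=[N-:8]`. C2 carries its two groups and no hydrogen, and it is double-bonded to N3. N3 bears the formal positive charge, and N8, at the end of the chain, bears the formal negative charge. And what is the alkyne? It is `N#C[C:6]#[CH:4]`, a chain of three carbons capped by the nitrile nitrogen. C6 and C4 share the triple bond, with the cyano group on C6 and the hydrogen on C4, at the open end of the chain. Which atoms of the two molecules become joined? You can read that off the labels: C2 meets C6, and N8 meets C4. Two bonds form, C2-C6 and N8-C4. What happens to the bonds already there? C2-N3 drops to a single bond, and C6-C4, the triple bond of the alkyne, drops to a double bond. The product, `COC(=O)[C@@:2]1(C#N)[N:3]=[N:8][CH:4]=[C:6]1C#N`, has a new five-membered ring made of C2, N3, N8, C4 and C6. In it, C2 bears four single bonds, to N3, C6 and its two groups, and the formal charges on N3 and N8 are gone. Both barriers are electronic energies in the gas phase, counted from the separated molecules, on geometries from B3LYP-D3(BJ)/def2-SVP. This step's barrier reads 17.0 kcal/mol at B3LYP-D3(BJ)/def2-SVP and 21.9 kcal/mol at ωB97M-V/def2-TZVP, a move by +4.9 kcal/mol. Over 226 steps of the class, computed alike, that change has a median of +3.7 kcal/mol; its middle eight tenths run from +2.8 kcal/mol to +6.4 kcal/mol: this step lies inside that span. A next step of this class computed alike: its barrier at B3LYP-D3(BJ)/def2-SVP plus the class's median, give or take 2.7 kcal/mol, is what to expect at ωB97M-V/def2-TZVP: it held in eight of ten or more of these steps. For this step too the sum came within the allowance: 20.7 kcal/mol, 1.2 kcal/mol from its barrier at ωB97M-V/def2-TZVP.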